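What could the forecaster see, and what was hidden from it? It had the two drawn structures, `[H]/N=C(\N)[CH:7]([C-:2]=[NH2+:1])[C:8](=C)O` and `[H]/N=C(N)/[CH:7]=[C:2](\[C:8](=C)O)[NH2:1]`, the bonds that change, and the method to be used. It had no energy, no length and no bond order of any point on the path.

The drawings alone say this. C7 is a saturated carbon that carries a hydrogen, the amidine group, C2 and C8. C2 bears a formal negative charge and is drawn with a double bond to N1, which bears a formal positive charge. C8 belongs to the hydroxyvinyl group. On the way to the product C8-C7 breaks and C8-C2 forms, so the hydroxyvinyl group moves from one carbon to its neighbour. At the transition state C8, C7 and C2 make a ring of three atoms, and N1 stands outside it.

How did the forecast get from there to a barrier? The forecaster reasoned that C2 would behave as a carbene whose empty orbital is fed by the lone pair on N1, and that this should slow any migration onto it. Against this, it reasoned that an alkenyl group should migrate readily, since its pi system could bridge both carbons. The forecaster thought that the product would profit from conjugation of the new double bond with the amidine, the amino group and the enol. It also expected the amidine to support positive character developing on C7, a mistaken premise, since an amidine attached through its carbon withdraws electrons. Weighing these, the forecaster expected a barrier between that of an alkyl shift onto such a carbene and that of a shift in an unstabilised one.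

And the geometry? The forecaster pictured C8 bridged over the edge from C7 to C2, with two distances that should be of like size. It reasoned that the breaking bond should be the shorter of the two, since the migration was expected to release energy. It guessed that the bridged arrangement would lie midway along the path.

What has to be known first is where C8 stands at the saddle point. The bond to be made has a C8-C2 distance of 1.72 Å at the transition state in the optimised structure, against a C8-C2 distance of 1.49 Å at the product end of the path. On this length, the blind forecast of 2.05 Å for C8-C2 at the transition state came out 0.33 Å too long. The bond to be given up starts from a C8-C7 distance of 1.54 Å at the reactant end of the path and reaches a C8-C7 distance of 1.79 Å at the transition state. The forecast of 1.80 Å for C8-C7 came out 0.01 Å too long, which counts as a hit.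

Lengths are one measure; how far have the bonds changed in electronic terms? A convention is needed for that: the charges are IAO charges and the bond orders are of Wiberg's kind, in the IAO basis, at B3LYP-D3(BJ)/def2-SVP. By this measure C8-C2 has covered 59% of the way to its product bond order at the transition state, and C8-C7 has covered 43% of the way to its product bond order. The two neighbouring bonds that only change their order show a C2-N1 bond order of 1.21 and a C2-C7 bond order of 1.30. Over the migration itself, the two forming and breaking bonds have made 51% of their change in bond order on average. As to where the saddle point lies, the blind forecast that the transition state would be central holds: this is a central transition state.

There remains the question of height. For the energies, the level is ωB97M-V/def2-TZVP//B3LYP-D3(BJ)/def2-SVP in the gas phase and the energies are given in electronic energy, unless something else is named; a barrier is counted from the minimum at the reactant end of the path. The two ends of the path are separated by a reaction energy of -27.3 kcal/mol in electronic energy between the minima at the two ends of the path at ωB97M-V/def2-TZVP//B3LYP-D3(BJ)/def2-SVP in the gas phase. The migration itself meets a barrier in electronic energy above the minimum at the reactant end of the path at ωB97M-V/def2-TZVP//B3LYP-D3(BJ)/def2-SVP in the gas phase that comes to 45.8 kcal/mol. Set against that figure, the blind forecast of 20.0 kcal/mol for the barrier in electronic energy above the minimum at the reactant end of the path at ωB97M-V/def2-TZVP//B3LYP-D3(BJ)/def2-SVP in the gas phase came out 25.8 kcal/mol too low.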